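The two reactants are drawn alike except at one carbon. In `C[C:6](=[O:2])/[C:3](O)=[C:8](\C)N` a hydroxy group sits on C3; in `C[C:6](=[O:2])/[C:3](N)=[C:8](\C)N` an amino group takes its place. C3 is one of the four reacting atoms. It is bonded to the carbonyl carbon C6 on one side and double-bonded to C8 on the other; C8 carries a methyl and an amino group in both members, and C6 carries a methyl group and the carbonyl oxygen O2. Between reactant and product, C6-C8 forms and C3-O2 forms. The product, `C[C:6]12[O:2][C:3]1(O)[C:8]2(C)N` for the hydroxy member, holds two three-membered rings that share the edge between C3 and C6. The varied group therefore stands directly on an atom that receives a new bond.

From the structures, the forecaster reasoned that the comparison rests on how strongly the lone pair of the group on C3 can feed into that carbon. It reasoned that the group contributes weakly in the reactant, where the nitrogen on C8 was thought to govern the polarisation. The forecaster pictured C3 as depleted of electrons at the saddle point, just where O2 begins to bond to it. A nitrogen lone pair should support such a carbon more effectively than an oxygen lone pair. In the product the two groups were expected to differ only slightly. The amino member was expected to have the lower barrier.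

A convention for the energies is needed at this point: barriers are counted from the reactant as the data set optimised it on its own; unless something else is named they are given in electronic energy, in the gas phase, at B3LYP-D3/TZVP. The energies are the RGD1 data set's own, at B3LYP-D3/TZVP; the set assigned each saddle point to its reaction with a trained classifier and reports no path followed from any of them at a DFT level; bond orders and charges are ours, at B3LYP-D3(BJ)/def2-SVP on the data set's geometries. On the two barriers: the blind forecast that the amino member would have the lower barrier holds: the barrier in electronic energy at B3LYP-D3/TZVP in the gas phase (above the reactant as the data set optimised it on its own) for the hydroxy member, 94.8 kcal/mol, is higher than that for the amino member, 80.4 kcal/mol. For the difference the calculation gives that the barrier in electronic energy at B3LYP-D3/TZVP in the gas phase (above the reactant as the data set optimised it on its own) of the hydroxy member lies 14.4 kcal/mol above that of the amino member. On the size of the gap: the blind forecast of 3.0 kcal/mol for the gap by which the amino member would lie below the other, both barriers taken in electronic energy at B3LYP-D3/TZVP in the gas phase (above the reactant as the data set optimised it on its own), came out 11.4 kcal/mol too small.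

The two saddle points can now be set side by side, each with its four reacting atoms in a ring. The changed group stands on C3. The bond to ask about next is C3-O2. For its length the calculation gives that C3-O2 at the transition state of the amino member, 2.17 Å, is longer than that bond at the transition state of the hydroxy member, 1.91 Å. A word on terms: by bond order is meant the Wiberg bond order in the IAO basis, at B3LYP-D3(BJ)/def2-SVP on the data set's geometries. On the same bond in these terms, the share of its change in bond order that C3-O2 has made at the transition state of the amino member, 32%, is smaller than that at the transition state of the hydroxy member, 54%.

The other new bond, C6-C8, involves neither atom that bears the varied group. For its length the calculation gives that C6-C8 at the transition state of the amino member, 1.71 Å, is shorter than that bond at the transition state of the hydroxy member, 1.89 Å. In bond order, the share of its change in bond order that C6-C8 has made at the transition state of the hydroxy member, 63%, is smaller than that at the transition state of the amino member, 76%. Within the amino member, C6-C8 is further along than C3-O2 at the transition state of the amino member. On the position of the saddle point between the two sides, the transition state is central in both members.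

On the product side, the calculation gives that the reaction energy in electronic energy at B3LYP-D3/TZVP in the gas phase (between the molecules of the two sides, each as the data set optimised it on its own) for the amino member, 66.5 kcal/mol, is lower than that for the hydroxy member, 74.5 kcal/mol.

Which C3-O2 distance at the transition state goes with which barrier in this pair?

In this pair the lower barrier in electronic energy at B3LYP-D3/TZVP in the gas phase goes with the longer C3-O2 distance at the transition state.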